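Notes to self on the cycloaddition of `Br[c:4]1[cH:7][cH:1]o[cH:3]1` with `O=C1C=C(F)C(=O)[CH:2]=[CH:5]1`, giving `O=C1C=C(F)C(=O)[C@H:2]2[C@H:1]3O[C@H:3]([C:4](Br)=[CH:7]3)[C@@H:5]12`.

Start with what is drawn. The furan is a five-membered ring. C1 and C3 are the two carbons next to the ring oxygen, each carrying a hydrogen. C4 carries the bromine and is bonded to C3; C7 carries a hydrogen and is bonded to C1. The quinone is a six-membered ring with two carbonyl groups and two carbon-carbon double bonds. One of these carries the fluorine and keeps its place in the product. The reacting one is C2-C5, with a hydrogen on each carbon and a carbonyl carbon next to each. The carbonyl next to C2 is the one whose other neighbour is the fluorine-bearing carbon.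

Bookkeeping: C1-C2 forms and C3-C5 forms. C1-C7 drops to a single bond, C4-C3 drops to a single bond, C2-C5 drops to a single bond, and C7-C4 rises to a double bond, with the bromine still on C4. The oxygen ends up as a bridge between C1 and C3. At the saddle point the reacting atoms form a ring of six atoms, and the approach located is the exo one.

The geometries come from B3LYP-D3(BJ)/def2-SVP; every other level is a single point on those structures. Convention for everything below: energies are given in electronic energy at B3LYP-D3(BJ)/def2-SVP in the gas phase, unless something else is named, and a barrier is counted from the separated molecules.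

How high is the barrier at the geometry's own level, and what does the step give back? The saddle point sits at an 11.1 kcal/mol barrier in electronic energy above the separated molecules at B3LYP-D3(BJ)/def2-SVP in the gas phase. The product side comes with a reaction energy of -9.5 kcal/mol in electronic energy between the separate, relaxed molecules of the two sides at B3LYP-D3(BJ)/def2-SVP in the gas phase.

What do the other levels say for the same saddle point? Starting with the related name, I get a 20.5 kcal/mol barrier in electronic energy above the separated molecules at B3LYP/6-31G(d)//B3LYP-D3(BJ)/def2-SVP in the gas phase. As a shift, set against B3LYP-D3(BJ)/def2-SVP, B3LYP/6-31G(d)//B3LYP-D3(BJ)/def2-SVP raises the barrier, counted from the separated molecules, by 9.5 kcal/mol, both in electronic energy in the gas phase. Its companion number is a reaction energy of -2.1 kcal/mol in electronic energy between the separate, relaxed molecules of the two sides at B3LYP/6-31G(d)//B3LYP-D3(BJ)/def2-SVP in the gas phase.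

Next name on my list, with a 14.8 kcal/mol barrier in electronic energy above the separated molecules at M06-2X/def2-TZVP//B3LYP-D3(BJ)/def2-SVP in the gas phase. Here set against B3LYP-D3(BJ)/def2-SVP, M06-2X/def2-TZVP//B3LYP-D3(BJ)/def2-SVP raises the barrier, counted from the separated molecules, by 3.8 kcal/mol, both in electronic energy in the gas phase. For the whole step this level has a reaction energy of -10.6 kcal/mol in electronic energy between the separate, relaxed molecules of the two sides at M06-2X/def2-TZVP//B3LYP-D3(BJ)/def2-SVP in the gas phase.

Then the two range-separated names. One yields a 16.6 kcal/mol barrier in electronic energy above the separated molecules at ωB97X-D/def2-TZVP//B3LYP-D3(BJ)/def2-SVP in the gas phase, and set against B3LYP-D3(BJ)/def2-SVP, ωB97X-D/def2-TZVP//B3LYP-D3(BJ)/def2-SVP raises the barrier, counted from the separated molecules, by 5.6 kcal/mol, both in electronic energy in the gas phase. Alongside stands a reaction energy of -11.8 kcal/mol in electronic energy between the separate, relaxed molecules of the two sides at ωB97X-D/def2-TZVP//B3LYP-D3(BJ)/def2-SVP in the gas phase.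

The remaining one has a 14.2 kcal/mol barrier in electronic energy above the separated molecules at ωB97M-V/def2-TZVP//B3LYP-D3(BJ)/def2-SVP in the gas phase. For it, set against B3LYP-D3(BJ)/def2-SVP, ωB97M-V/def2-TZVP//B3LYP-D3(BJ)/def2-SVP raises the barrier, counted from the separated molecules, by 3.2 kcal/mol, both in electronic energy in the gas phase. The step itself comes out with a reaction energy of -14.7 kcal/mol in electronic energy between the separate, relaxed molecules of the two sides at ωB97M-V/def2-TZVP//B3LYP-D3(BJ)/def2-SVP in the gas phase.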